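Notes to self on one cycloaddition step, forecast against calculation. What the forecaster could see: the two drawn structures, the list of bonds that change, the level and the medium. What it could not see: any number from the calculation.

The structures come before anything else. Partner A is `[CH2:3]=[N+:1](C)[N-:6]C(C)=O`, which bears N1, C3 and N6, and partner B is `[CH2:5]=[CH:4]C1CC1`, which bears C4 and C5. In partner A the chain runs C3, N1, N6, with a formal positive charge on N1 and a formal negative charge on N6; N1 bears a methyl group and N6 an acetyl group. In partner B the alkene carbon C4 bears the cyclopropyl group, and C5 is the methylene end. The whole step is `CC(=O)[N-:6][N+:1](C)=[CH2:3].C1CC1[CH:4]=[CH2:5]>>CC(=O)[N:6]1[N:1](C)[CH2:3][C@@H:4](C2CC2)[CH2:5]1`. C3-C4 forms and N6-C5 forms, so a five-membered ring closes.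

Now the forecast. The forecaster reasoned that the acetyl group spreads out the negative charge on N6, and that this should steady partner A somewhat. It thought that the cyclopropyl group would push some electron density toward C5. The forecaster judged C5 to be the open end of the alkene, and it judged C4 to be the harder end to reach. From this it expected the bond to N6 to be the shorter of the two forming bonds at the saddle point, and it expected the bond between the two carbons to be the longer one. For the barrier, the forecaster assumed a moderate electronic cost for a steadied partner A meeting an alkene without activating groups. It expected the loss of free motion in a step of two molecules to add a good deal on top in free energy. The forecaster thought that the product would lie well below the starting molecules, and that this should move the saddle point toward the reactant side. It nevertheless guessed a central transition state, since it expected enough bond formation there.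

On to the calculation, geometry before energy. The optimised saddle point, of exo shape, has C3-C4 at 2.12 Å at the transition state. For this carbon-carbon contact, the forecast of 2.32 Å for C3-C4 is 0.20 Å longer than the calculated value. The other new contact in the same structure is N6-C5 at 2.32 Å. The forecast of 2.18 Å for N6-C5 is 0.14 Å shorter than the calculated value and counts as a hit. The guess that N6-C5 would be the shorter of the two forming bonds, however, does not hold: C3-C4 is the shorter one.

Next question: how high is the saddle point? A convention to fix here: energies are given in free energy (harmonic, 1 M) at ωB97M-V/def2-TZVP//B3LYP-D3(BJ)/def2-SVP in the gas phase, unless something else is named, and a barrier is counted from the separated molecules. With several functionals on one geometry, with the saddle point and the minima on both sides kept as optimised at B3LYP-D3(BJ)/def2-SVP, the barrier in free energy (harmonic, 1 M) above the separated molecules in the gas phase comes to 19.7 kcal/mol at B3LYP-D3(BJ)/def2-SVP, 19.1 kcal/mol at B3LYP-D3(BJ)/6-31G(d), 18.1 kcal/mol at PBE0-D3(BJ)/def2-SVP, 21.2 kcal/mol at PBE0-D3(BJ)/def2-TZVP and 23.9 kcal/mol at ωB97M-V/def2-TZVP. As to the height, the blind forecast of 27.0 kcal/mol for the barrier in free energy (harmonic, 1 M) above the separated molecules at ωB97M-V/def2-TZVP//B3LYP-D3(BJ)/def2-SVP in the gas phase lies 3.1 kcal/mol over the calculated value.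

The remaining question is where on the path the saddle point sits. For what follows, charges are IAO charges and bond orders are Wiberg bond orders in the IAO basis, at B3LYP-D3(BJ)/def2-SVP. By that measure, C3-C4 has made 43% of its change in bond order at the transition state, and N6-C5 has made 29% of its change in bond order. Across both, the two forming bonds have made 36% of their change in bond order on average. Concerning its position, the blind forecast that the transition state would be central does not hold: this is an early transition state.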